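Notes to self, retro-ene type fragmentation of `[CH:5]#[C:7][CH2:2][C@:1]1(C)[CH2:8]N1`. Bonds on the move: C5-H8 forms, C8-H8 breaks, C1-C2 breaks. That is one new bond and two broken ones. Alongside them, C1-C8 rises to a double bond inside the small ring, C2-C7 rises to a double bond, and the C7-C5 triple bond drops to a double bond. With labels the whole thing is `C[C@:1]1([CH2:2][C:7]#[CH:5])N[CH2:8]1>>C[C:1]1=[CH:8]N1.[CH2:5]=[C:7]=[CH2:2]`.

Reading the structures: the reactant is a three-membered ring holding nitrogen, with a methyl group and a propargyl arm both on C1. H8 sits on the ring methylene C8. The terminal alkyne carbon C5 picks up H8, the arm leaves C1, and what comes off is allene, `[CH2:5]=[C:7]=[CH2:2]`. What stays is `C[C:1]1=[CH:8]N1`, still a three-membered ring, now with a double bond in it. At the saddle point the reacting atoms C1, C2, C7, C5, H8 and C8 form a ring of six atoms.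

Questions to keep in mind: how high is the barrier for this step, what is the energy difference between the two ends of the path, and how does each number depend on the level chosen for the energy? The saddle point and the minima on both sides were optimised once; every other level is a single point on those structures.

Convention for everything below: barriers are counted from the minimum at the reactant end of the path; unless something else is named they are given in electronic energy, in the gas phase, at B3LYP-D3(BJ)/def2-SVP.

At the geometry's own level the calculation finds a barrier of 78.2 kcal/mol in electronic energy above the minimum at the reactant end of the path at B3LYP-D3(BJ)/def2-SVP in the gas phase. The two ends of the path are separated by a 53.6 kcal/mol reaction energy in electronic energy between the minima at the two ends of the path at B3LYP-D3(BJ)/def2-SVP in the gas phase.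

Next, the same functional name with the dispersion term left off. Here the step has a barrier of 79.6 kcal/mol in electronic energy above the minimum at the reactant end of the path at B3LYP/def2-SVP//B3LYP-D3(BJ)/def2-SVP in the gas phase. As a shift, going from B3LYP-D3(BJ)/def2-SVP to B3LYP/def2-SVP//B3LYP-D3(BJ)/def2-SVP, in electronic energy in the gas phase, raises the barrier, counted from the minimum at the reactant end of the path, by 1.4 kcal/mol. For products against reactant I get a 51.3 kcal/mol reaction energy in electronic energy between the minima at the two ends of the path at B3LYP/def2-SVP//B3LYP-D3(BJ)/def2-SVP in the gas phase.

Then the two levels with the triple-zeta basis set. One of them yields a barrier of 84.6 kcal/mol in electronic energy above the minimum at the reactant end of the path at M06-2X/def2-TZVP//B3LYP-D3(BJ)/def2-SVP in the gas phase. Against the starting level, going from B3LYP-D3(BJ)/def2-SVP to M06-2X/def2-TZVP//B3LYP-D3(BJ)/def2-SVP, in electronic energy in the gas phase, raises the barrier, counted from the minimum at the reactant end of the path, by 6.4 kcal/mol. Its value for the two ends is a 57.3 kcal/mol reaction energy in electronic energy between the minima at the two ends of the path at M06-2X/def2-TZVP//B3LYP-D3(BJ)/def2-SVP in the gas phase.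

The remaining level comes out with a barrier of 85.0 kcal/mol in electronic energy above the minimum at the reactant end of the path at ωB97M-V/def2-TZVP//B3LYP-D3(BJ)/def2-SVP in the gas phase, and with a 56.6 kcal/mol reaction energy in electronic energy between the minima at the two ends of the path at ωB97M-V/def2-TZVP//B3LYP-D3(BJ)/def2-SVP in the gas phase. For the notebook margin: going from B3LYP-D3(BJ)/def2-SVP to ωB97M-V/def2-TZVP//B3LYP-D3(BJ)/def2-SVP, in electronic energy in the gas phase, raises the barrier, counted from the minimum at the reactant end of the path, by 6.8 kcal/mol.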